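`C/[CH:9]=[CH:2]/[CH:8]=[CH2:4].O=C(C(F)(F)F)[CH:3]=[CH2:6]`

At the saddle point the reacting atoms C4, C8, C2, C9, C6 and C3 form a ring of six, and every bond that changes lies in it. The diene `C/[CH:9]=[CH:2]/[CH:8]=[CH2:4]` carries a methyl group on C9 and ends in the methylene carbon C4. Its partner `O=C(C(F)(F)F)[CH:3]=[CH2:6]` holds the trifluoroacetyl group on C3, with C6 as its methylene end. Two bonds form: C4-C3 closes between the unsubstituted diene terminus and the carbon that bears the acyl group, and C9-C6 closes between the methyl-bearing carbon and the methylene end of the alkene. Within the diene, C4-C8 drops to a single bond and C2-C9 drops to a single bond, while C8-C2 rises to a double bond. In the alkene, C3-C6 drops to a single bond. What results is the cyclohexene `C[C@@H]1C=CC[C@H](C(=O)C(F)(F)F)C1`. The diene reacts in its s-cis form, and the approach located is the endo one.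

The saddle point and the minima on both sides of it were optimised at B3LYP-D3(BJ)/def2-SVP in the gas phase; each further level enters as a single point on those structures. Two questions remain open for this case. How does the barrier respond when the basis set alone is exchanged? And what does it do when another functional is taken with the original basis set?

A convention is needed before any energy is quoted: unless something else is named, an energy here is an electronic energy at B3LYP-D3(BJ)/def2-SVP in the gas phase, and a barrier is counted from the separated molecules.

For the exchange of basis set, in electronic energy in the gas phase, the change from B3LYP-D3(BJ)/def2-SVP to B3LYP-D3(BJ)/6-31G(d)//B3LYP-D3(BJ)/def2-SVP moves the barrier, counted from the separated molecules, by 0.3 kcal/mol, which counts as about the same. For the exchange of functional, in electronic energy in the gas phase, the change from B3LYP-D3(BJ)/def2-SVP to ωB97X-D/def2-SVP//B3LYP-D3(BJ)/def2-SVP raises the barrier, counted from the separated molecules, by 4.1 kcal/mol.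

As to the absolute values behind these shifts, the barrier in electronic energy above the separated molecules in the gas phase, always with the saddle point and the minima on both sides as optimised at B3LYP-D3(BJ)/def2-SVP, comes to 5.6 kcal/mol at B3LYP-D3(BJ)/def2-SVP, 5.3 kcal/mol at B3LYP-D3(BJ)/6-31G(d) and 9.6 kcal/mol at ωB97X-D/def2-SVP.

The reaction energies form a separate matter and are taken in the same sequence of levels. The optimisation level yields a reaction energy of -44.1 kcal/mol in electronic energy between the separate, relaxed molecules of the two sides at B3LYP-D3(BJ)/def2-SVP in the gas phase. With the second basis set the calculation finds a reaction energy of -43.9 kcal/mol in electronic energy between the separate, relaxed molecules of the two sides at B3LYP-D3(BJ)/6-31G(d)//B3LYP-D3(BJ)/def2-SVP in the gas phase. The remaining single point returns a reaction energy of -52.0 kcal/mol in electronic energy between the separate, relaxed molecules of the two sides at ωB97X-D/def2-SVP//B3LYP-D3(BJ)/def2-SVP in the gas phase. Outside that comparison, ωB97M-V/def2-TZVP, which benchmarks usually find more accurate, gives this step a barrier of 12.5 kcal/mol and a reaction energy of -45.6 kcal/mol on the same geometries.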